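In `O=[N+]([O-])c1ccc([C:1]#[N+:5][CH-:3]/[CH:2]=[CH:8]\[CH3:6])cc1>>O=[N+]([O-])c1ccc(/[CH:1]=[N:5]/[CH:3]=[CH:2]\[CH:8]=[CH2:6])cc1` the bond to be made is H6-C1 and the bond to be broken is H6-C6. The step drawn here, read from left to right, is a [1,6] shift of hydrogen from a methyl group, cis to the dipole on the far carbon of the vinyl group, to the nitrile carbon of a C-vinyl nitrile ylide, giving a 2-azatriene. Start at C1 in the reactant: it carries a benzene ring with a nitro group para to it, and a triple bond joins it to N5. N5 bears the formal plus charge. Its other neighbour, C3, bears the formal minus charge and carries one hydrogen. C3 is bonded to C2, and C2 and C8 share a double bond, each of them with one hydrogen. C8 carries the methyl carbon C6, which holds H6 and two other hydrogens. Counting along the heavy atoms gives a chain of six: C1, N5, C3, C2, C8, C6. H6 passes from C6 at one end of that chain to C1 at the other. In the product, C1 holds the former H6 and the ring, and N5-C1 is a double bond. N5 and C3 carry no formal charge there. C2-C3 rises to a double bond. C8-C2 drops to a single bond. C6-C8 rises to a double bond, and C6 is now a methylene end with two hydrogens. Every structure stays as optimised in the gas phase; a solvent model changes the energy alone; every barrier here is an electronic energy at B3LYP-D3(BJ)/def2-SVP; every barrier is taken from the reactant at its lowest located minimum. For this step the calculation gives a barrier of 12.3 kcal/mol in the gas phase and of 13.1 kcal/mol in a conductor-like polarizable continuum model of toluene: the change of medium shifts the barrier by +0.8 kcal/mol. Taking the 166 counted steps of the class together, the shift of the barrier has +0.6 kcal/mol as its median and +0.4 kcal/mol to +0.8 kcal/mol as the span of eight in ten; this step belongs to those counted and lies at the upper edge of that span. When a further step of the class is taken up, add 0.6 kcal/mol to its barrier in the gas phase to estimate the one in the conductor-like model of toluene, plus or minus 0.2 kcal/mol, the span's greatest distance from the median; the margin is as wide as the shift scatters in the class and says nothing of a model's accuracy. Worked through for this step, 12.3 kcal/mol plus 0.6 kcal/mol equals 12.9 kcal/mol, and the calculation in the conductor-like model of toluene has 13.1 kcal/mol, and that leaves 0.2 kcal/mol, inside the margin; the barrier in the gas phase, left as it is, lies 0.8 kcal/mol from the value computed in the conductor-like model of toluene.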